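Here is the compound, a chain of rings ending in an amide: `CCn1ncc(-c2nc3c(NC4[CH2:2][N:1]([C:3]([CH:4]5CCOCC5)=[O:5])[CH2:6]4)ncnc3n2C)c1C`. Begin at the ethyl group on the pyrazole nitrogen; the neighbouring ring carbon carries a methyl. The pyrazole hangs by a single bond from the imidazole half of a purine, where a ring nitrogen carries a second methyl. On the pyrimidine half, an amino link leads out to the azetidine and reaches the ring carbon opposite N1. The two ring methylenes, C2 and C6, both join that carbon to N1. N1 then holds the acyl group: C3 with its carbonyl oxygen O5, and on C3 the carbon C4 of a tetrahydropyran ring.

No bond forms or breaks: this is a turn around the bond from carbon to nitrogen in a tertiary amide. The pyrazole and purine ride along at the far end of the azetidine. Which methylene faces O5 at each end of the turn? What do the torsions read on the way over? Does N1 keep its shape, and what happens to C3-N1 at the top? Does the tetrahydropyran ring stay still on C4? What does the passage cost, and are the two ends equal?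

The source of structures and energies is a neural network potential, OrbMol v2. Take the ends first. In the first minimum C2 stands on the side of O5, and in the second minimum C6 does. C2 and C6 are alike in the drawing, so any gap between the ends comes from the shape of the rest.

Now walk the turn. The torsion O5-C3-N1-C2 is about -10° in the first minimum, 48° at the transition state and about 155° in the second minimum. The torsion angle O5-C3-N1-C6 goes from about -165° through -54° at the saddle to about 10°. At the transition state C2 and C6 straddle the carbonyl plane and lean toward O5. C3-N1 is 1.44 Å at the saddle, against 1.35 Å in the first minimum and 1.36 Å in the second minimum. The total of the bond angles around N1 goes from 357° in the first minimum to about 320° in the transition state and to 354° in the second minimum. C3-O5 passes from 1.22 Å through 1.21 Å in the transition structure to 1.22 Å. In the first minimum C3-C4 is 1.52 Å, at the saddle point 1.51 Å, in the second minimum 1.52 Å. A turn about C3-C4 comes with the motion.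

The measure is gas-phase electronic energy, from the starting minimum, if nothing else is said. The passage climbs to a saddle point 13.3 kcal/mol above the start in electronic energy and carries a barrier of 14.2 kcal/mol in free energy (298 K, one atmosphere, Grimme's treatment of low modes). The barrier belongs to one initial conformer. The far well faces a return barrier of 12.2 kcal/mol in electronic energy. Only one of the two ways over the top was computed. The second minimum sits 1.1 kcal/mol above the first in electronic energy. In free energy at 298 K the end lies at 2.2 kcal/mol against the start. OrbMol v2 approximates ωB97M-V in def2-TZVPD.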